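`CC(C)(C)O[C@H:3]1[CH:7]=[CH:4][C:8]1=O>>CC(C)(C)O/[CH:3]=[CH:7]\[CH:4]=[C:8]=O`

`C[Si](C)(C)O[C@@H:3]1[CH:7]=[CH:4][C:8]1=O>>C[Si](C)(C)O/[CH:3]=[CH:7]\[CH:4]=[C:8]=O`

Taken from left to right as drawn, the one reaction is an electrocyclic ring opening of a cyclobutenone to a vinylketene and so is the other.

The tert-butoxy member and the trimethylsiloxy member are built on the same four carbons, C3, C7, C4 and C8, and the same bonds among them differ between the two sides. On the left-hand side of each reaction stands a cyclobutenone: a four-membered ring of these carbons, with C8 as the ketone carbon, a double bond between C7 and C4, and C3 carrying a hydrogen and the oxygen of the group. On the right-hand side of each stands a vinylketene, an open chain that runs C3, C7, C4, C8 and ends in the oxygen on C8. C8-C3 breaks, and the ring is gone with it. C7-C3 rises to a double bond, C8-C4 rises to a double bond, and C4-C7 drops to a single bond. The one group that is changed stands on C3: tert-butoxy in the tert-butoxy member, trimethylsiloxy in the trimethylsiloxy member. Its oxygen is bonded directly to C3 on both sides, an atom whose bonds change, and on the right-hand side that atom is the far end of the chain from C8. The two groups differ at the atom beyond that oxygen: a carbon with three methyl groups in the one, a silicon with three methyl groups in the other.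

What is compared throughout is the electronic reaction energy in the gas phase; lower means more negative or less positive, and a lower member is named only where the two differ by more than 1.0 kcal/mol; a reaction energy is, for both members, the difference between the reactant and the product, each at its lowest located minimum, left-hand side subtracted from right-hand side; the four numbers rest on the structures optimised at B3LYP-D3(BJ)/def2-SVP.

The reaction energies at B3LYP/def2-SVP are -11.4 kcal/mol (the tert-butoxy member) and -9.9 kcal/mol (the trimethylsiloxy member); the tert-butoxy member's reaction energy is the lower of the two, by 1.5 kcal/mol.

The tert-butoxy member's reaction energy at B3LYP-D3(BJ)/def2-SVP amounts to -12.0 kcal/mol, the trimethylsiloxy member's to -10.7 kcal/mol; the difference comes to 1.3 kcal/mol, and the lower value belongs to the tert-butoxy member.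

The trimethylsiloxy member's reaction energy less the tert-butoxy member's equals the energy of an exchange on paper, in which the trimethylsiloxy member's reaction runs forwards and the tert-butoxy member's backwards.

As the level changes, the tert-butoxy member's reaction energy shifts by -0.6 kcal/mol, the trimethylsiloxy member's by -0.8 kcal/mol; with its sign, the difference is +1.5 kcal/mol before and +1.3 kcal/mol after the change, 0.2 kcal/mol apart.

Within the class (350 counted pairs from 307 reactions), signs aside, the median is 0.6 kcal/mol for a reaction energy's shift and 0.4 kcal/mol for a difference's change, and 0.8 kcal/mol bounds the change in eight pairs out of ten; ranking is possible at B3LYP/def2-SVP for 253 pairs: at B3LYP-D3(BJ)/def2-SVP the ranking comes out the same in 238, opposite in none, too close to call in 15; this pair is part of that count.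

For a pair of the class that was not counted, no correction is applied: the difference at B3LYP/def2-SVP is taken over at B3LYP-D3(BJ)/def2-SVP, and eight times out of ten that misses by 0.8 kcal/mol or less; the ranking is kept in 238 of 253 ranked pairs; the 0.4 kcal/mol of a difference compares with 0.6 kcal/mol for a reaction energy on its own: larger, though not double; whether either level is right in itself, these counts do not say.

Held against that rule, this pair's difference changes by 0.2 kcal/mol, within the rule's 0.8 kcal/mol; at B3LYP/def2-SVP as at B3LYP-D3(BJ)/def2-SVP, the lower reaction energy belongs to the tert-butoxy member.

How often such an estimate holds was counted on some computed cases of the class; for further cases it may hold less often.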